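Before any number is believed, what do the drawn structures say? The diene `[CH2:8]=[CH:1]/[CH:5]=[CH:6]/Cl` bears a chlorine atom on C6, one end of its four-carbon chain, while the other end, C8, is a plain methylene group. The aldehyde `[O:7]=[CH:2]C1CC1` has a cyclopropyl ring on its carbonyl carbon C2, and O7 bears nothing beyond that double bond. The product `Cl[C@H]1C=CCO[C@H]1C1CC1` is a six-membered ring holding one oxygen atom, with the chlorine and the cyclopropyl group on neighbouring carbons.

Which bonds must change to get there? C6-C2 forms and C8-O7 forms. C6-C5 drops to a single bond, C1-C8 drops to a single bond, and C2-O7 drops to a single bond. C5-C1 rises to a double bond. At the saddle point the reacting atoms form a ring of six atoms, and its shape is endo.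

How high is the barrier, and what must be fixed before the word means anything? A convention comes before any energy: unless something else is named, an energy here is an electronic energy at B3LYP-D3(BJ)/def2-SVP in the gas phase, and a barrier is counted from the separated molecules. The saddle point and the minima on both sides were optimised at that level, and every other level named below is a single point on those structures.

What does the geometry's own level say? The optimised structures yield a barrier of 21.9 kcal/mol in electronic energy above the separated molecules at B3LYP-D3(BJ)/def2-SVP in the gas phase. For the balance of the whole step the same structures show a -23.1 kcal/mol reaction energy in electronic energy between the separate, relaxed molecules of the two sides at B3LYP-D3(BJ)/def2-SVP in the gas phase.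

How far does the answer depend on the level that is asked? Take the level of the same family with another basis set and with its own name. The single points there give a barrier of 31.2 kcal/mol in electronic energy above the separated molecules at B3LYP/6-31G(d)//B3LYP-D3(BJ)/def2-SVP in the gas phase. Against the geometry's own level, going from B3LYP-D3(BJ)/def2-SVP to B3LYP/6-31G(d)//B3LYP-D3(BJ)/def2-SVP, in electronic energy in the gas phase, raises the barrier, counted from the separated molecules, by 9.3 kcal/mol. Its balance for the step is a -14.7 kcal/mol reaction energy in electronic energy between the separate, relaxed molecules of the two sides at B3LYP/6-31G(d)//B3LYP-D3(BJ)/def2-SVP in the gas phase.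

What comes of the next basis set in the list? Computed there is a barrier of 26.4 kcal/mol in electronic energy above the separated molecules at B3LYP-D3(BJ)/def2-TZVP//B3LYP-D3(BJ)/def2-SVP in the gas phase. As for the shift, going from B3LYP-D3(BJ)/def2-SVP to B3LYP-D3(BJ)/def2-TZVP//B3LYP-D3(BJ)/def2-SVP, in electronic energy in the gas phase, raises the barrier, counted from the separated molecules, by 4.5 kcal/mol. The products stand at a -15.6 kcal/mol reaction energy in electronic energy between the separate, relaxed molecules of the two sides at B3LYP-D3(BJ)/def2-TZVP//B3LYP-D3(BJ)/def2-SVP in the gas phase.

One level is left to question. It returns a barrier of 27.5 kcal/mol in electronic energy above the separated molecules at ωB97M-V/def2-TZVP//B3LYP-D3(BJ)/def2-SVP in the gas phase, beside a -23.9 kcal/mol reaction energy in electronic energy between the separate, relaxed molecules of the two sides at ωB97M-V/def2-TZVP//B3LYP-D3(BJ)/def2-SVP in the gas phase. Set against the starting level, going from B3LYP-D3(BJ)/def2-SVP to ωB97M-V/def2-TZVP//B3LYP-D3(BJ)/def2-SVP, in electronic energy in the gas phase, raises the barrier, counted from the separated molecules, by 5.6 kcal/mol.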